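The bonds that change in `O=[C:2]1[CH:6]=[C:1](Oc2ccccc2)[C@@H:7]1Cl>>O=[C:2]=[CH:6]/[C:1](Oc1ccccc1)=[CH:7]/Cl` are C2-C7, C2-C6, C1-C7 and C6-C1. C2-C7 breaks. C2-C6 rises to a double bond, C1-C7 rises to a double bond, and C6-C1 drops to a single bond. The four-membered ring of the reactant is gone in the product, which carries a chain of carbon atoms ending in the carbonyl oxygen on C2. The phenoxy group stays on C1 and the chlorine stays on C7.

As drawn, from left to right, this step is an electrocyclic ring opening of a cyclobutenone to a vinylketene.

How high is the saddle point between these two structures, and is there one answer or several? A barrier means nothing until its zero and its kind of energy are named. Barriers are counted from the reactant at its lowest located minimum; unless something else is named they are given in electronic energy, in the gas phase, at ωB97M-V/def2-TZVP//B3LYP-D3(BJ)/def2-SVP. For the bare electronic energy, the ring opening has a barrier in electronic energy above the reactant at its lowest located minimum at ωB97M-V/def2-TZVP//B3LYP-D3(BJ)/def2-SVP in the gas phase that comes to 24.4 kcal/mol.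

What becomes of that number when the zero-point energy is counted? The calculation finds a barrier in electronic energy with zero-point energy above the reactant at its lowest located minimum at ωB97M-V/def2-TZVP//B3LYP-D3(BJ)/def2-SVP in the gas phase that comes to 22.7 kcal/mol.

Where does the enthalpy stand? The enthalpy of activation is the difference in enthalpy between the transition state and the reactant: the electronic energy difference plus the zero-point and thermal energy terms, at constant pressure. For this opening the computed value is a barrier in enthalpy above the reactant at its lowest located minimum at ωB97M-V/def2-TZVP//B3LYP-D3(BJ)/def2-SVP in the gas phase that comes to 22.8 kcal/mol.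

And the free energy? With all vibrations treated as harmonic, the step has a barrier in free energy (harmonic, 1 atm) above the reactant at its lowest located minimum at ωB97M-V/def2-TZVP//B3LYP-D3(BJ)/def2-SVP in the gas phase that comes to 23.0 kcal/mol. The same change of kind can be read as a shift: going from electronic energy to free energy (harmonic, 1 atm) at B3LYP-D3(BJ)/def2-SVP in the gas phase lowers the barrier, counted from the reactant at its lowest located minimum, by 1.4 kcal/mol.

Does the treatment of the low modes move the free energy? With those modes handled after Grimme, the step comes out with a barrier in free energy (low modes after Grimme, 1 atm) above the reactant at its lowest located minimum at ωB97M-V/def2-TZVP//B3LYP-D3(BJ)/def2-SVP in the gas phase that comes to 22.8 kcal/mol.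

One choice remains, the standard state. The harmonic treatment at the other standard state brings a barrier in free energy (harmonic, 1 M) above the reactant at its lowest located minimum at ωB97M-V/def2-TZVP//B3LYP-D3(BJ)/def2-SVP in the gas phase that comes to 23.0 kcal/mol. The Grimme treatment at that standard state brings a barrier in free energy (low modes after Grimme, 1 M) above the reactant at its lowest located minimum at ωB97M-V/def2-TZVP//B3LYP-D3(BJ)/def2-SVP in the gas phase that comes to 22.8 kcal/mol.

Where does the step lead once the saddle point is passed?

The step has a reaction energy in electronic energy between the minima at the two ends of the path at B3LYP-D3(BJ)/def2-SVP in the gas phase that comes to 3.2 kcal/mol.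

The step has a reaction energy in electronic energy between the minima at the two ends of the path at ωB97M-V/def2-TZVP//B3LYP-D3(BJ)/def2-SVP in the gas phase that comes to 5.3 kcal/mol.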